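What could the forecaster see? It had the two structures, the bonds that change, the level and the medium, and it had no number of the calculation. Two small molecules were on the page. Partner A is `O=[C:1]=[CH:6]Br`, which bears C1 and C6, and partner B is `[O:8]=[CH:5]CF`, which bears C5 and O8. The drawn product `O=[C:1]1[O:8][C@@H:5](CF)[C@H:6]1Br` holds a four-membered ring. C6-C5 and C1-O8 are the new bonds, while C6-C1 and C5-O8 each drop to a single bond.

From this much, what can be argued? The forecaster reasoned that O8 would act as the nucleophile and attack C1. The bromine on C6 was thought to make C1 more electrophilic. The forecaster expected the fluoromethyl group to make O8 a weaker nucleophile, and it expected a somewhat higher barrier than an unsubstituted aldehyde would have. The forecaster judged that an uncatalysed reaction of this type would have a barrier in its customary range. The forecaster pictured C1-O8 as a fairly advanced forming bond at the transition state. C6-C5 should be a long contact there, a bond hardly begun. The forecaster concluded that one bond well along and one hardly formed would balance out to a central transition state.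

Each of those claims needs its own test, and the distances are the simplest place to begin. What distance does C6-C5 have to reach? The path ends with C6-C5 at 1.54 Å at the product end of the path. The computed saddle point has C6-C5 at 2.21 Å at the transition state. The forecast of 2.35 Å for C6-C5 came out 0.14 Å too long, which counts as a hit.

C1-O8 needs the same two readings. The computed ring has C1-O8 at 1.37 Å at the product end of the path. The optimised saddle point shows C1-O8 at 1.90 Å at the transition state. The forecast of 1.75 Å for C1-O8 came out 0.15 Å too short, which counts as a hit.

Is there an intermediate to reckon with between the two ends? The path has a single stage. Two energies now have to be known: what the whole step releases and what the climb costs. For both, the level is M06-2X/def2-TZVP//B3LYP-D3(BJ)/def2-SVP in the gas phase and the energies are given in electronic energy with zero-point energy, unless something else is named; a barrier is counted from the separated molecules. Across the whole step the calculation arrives at a reaction energy of -30.8 kcal/mol in electronic energy with zero-point energy between the separate, relaxed molecules of the two sides at M06-2X/def2-TZVP//B3LYP-D3(BJ)/def2-SVP in the gas phase.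

What has to be paid on the way up? Each partner has to pay for its own distortion, and the two distorted partners then interact. In this split, the electronic distortion energy of partner A at B3LYP-D3(BJ)/def2-SVP in the gas phase, 16.4 kcal/mol, is larger than that of partner B, 6.5 kcal/mol. The balance can be checked term by term: the 16.4 kcal/mol of electronic energy to distort partner A, the 6.5 kcal/mol of electronic energy to distort partner B and the electronic interaction energy of -7.5 kcal/mol between them add up to the barrier of 15.4 kcal/mol in electronic energy above the separated molecules at B3LYP-D3(BJ)/def2-SVP in the gas phase.

Does one direction of electron flow stand out in the frontier orbitals? The gap from the HOMO of partner A to the LUMO of partner B at B3LYP-D3(BJ)/def2-SVP, 5.2 eV, and the gap from the HOMO of partner B to the LUMO of partner A at B3LYP-D3(BJ)/def2-SVP, 5.2 eV, are about the same.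

Does a continuum medium move the barrier? For the polar case, going from the gas phase to a conductor-like polarizable continuum model of acetonitrile at B3LYP-D3(BJ)/def2-SVP, in electronic energy, moves the barrier, counted from the separated molecules, by 0.9 kcal/mol, which counts as about the same. For the apolar case, going from the gas phase to a conductor-like polarizable continuum model of toluene at B3LYP-D3(BJ)/def2-SVP, in electronic energy, moves the barrier, counted from the separated molecules, by 0.5 kcal/mol, which counts as about the same.

How much does the height depend on the functional and the basis set? The barrier in electronic energy with zero-point energy above the separated molecules in the gas phase, always with the saddle point and the minima on both sides as optimised at B3LYP-D3(BJ)/def2-SVP, comes to 17.2 kcal/mol at B3LYP-D3(BJ)/def2-SVP, 20.7 kcal/mol at B3LYP/6-31G(d), 21.6 kcal/mol at ωB97X-D/def2-SVP, 23.6 kcal/mol at ωB97X-D/def2-TZVP and 22.1 kcal/mol at M06-2X/def2-TZVP. The blind forecast of 28.0 kcal/mol for the barrier in electronic energy with zero-point energy above the separated molecules at M06-2X/def2-TZVP//B3LYP-D3(BJ)/def2-SVP in the gas phase came out 5.9 kcal/mol too high.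

One question is left: how far has the step come at the saddle point? Charges are IAO charges and bond orders are Wiberg bond orders in the IAO basis, at B3LYP-D3(BJ)/def2-SVP. Has charge moved between the partners by then? Partner A has given up 0.05 e of charge at the transition state. At O8 the path runs from -0.38 e on O8 at the reactant end of the path to -0.43 e on O8 at the transition state.

The bonds themselves carry the main evidence. The two new bonds stand with C6-C5 with a bond order of 0.31 and C1-O8 with a bond order of 0.34. The remaining pair stands with C6-C1 with a bond order of 1.36 and C5-O8 with a bond order of 1.43. Bare bond orders need a yardstick, and the end of the path supplies one. On average the two forming bonds stand at 32% of their change in bond order. The two new bonds can also be compared directly, and the calculation assigns them a synchronicity of 1.00 at the transition state. They are thus more evenly formed than the forecaster expected when it pictured one well along and one hardly begun. The blind forecast that the transition state would be central does not hold: this is an early transition state.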